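Notes to self on what "the barrier" means for this cycloaddition. Reading the drawings: in `Clc1ccccc1[C:2]#[N+:1][O-:3]` the reacting carbon C2 carries the ring with chlorine next to the point of attachment, N1 bears the formal positive charge and O3 the negative one. In `C[C:5]1=[CH:4]C1` C5 carries the methyl group, C4 carries a hydrogen, and both sit in a three-membered ring. Two bonds form, C2-C5 and O3-C4, and the product is `C[C@@:5]12C[C@@H:4]1[O:3][N:1]=[C:2]2c1ccccc1Cl`. At the saddle point the reacting atoms make a ring of five atoms.

How high is the climb, and how does the answer depend on the kind of energy and on the starting point of the count?

Convention for these notes: energies are given in electronic energy at ωB97M-V/def2-TZVP//B3LYP-D3(BJ)/def2-SVP in the gas phase, unless something else is named, and a barrier is counted from the separated molecules. On that footing the computed result is a barrier of 11.6 kcal/mol in electronic energy above the separated molecules at ωB97M-V/def2-TZVP//B3LYP-D3(BJ)/def2-SVP in the gas phase.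

Now the kinds of energy, one after another. With zero-point energy the calculation gives a barrier of 12.4 kcal/mol in electronic energy with zero-point energy above the separated molecules at ωB97M-V/def2-TZVP//B3LYP-D3(BJ)/def2-SVP in the gas phase. The enthalpy of activation is the enthalpy of the transition state minus that of the chosen starting point, thermal terms included. For this step it comes out as a barrier of 11.9 kcal/mol in enthalpy above the separated molecules at ωB97M-V/def2-TZVP//B3LYP-D3(BJ)/def2-SVP in the gas phase. Next in line stands a barrier of 25.1 kcal/mol in free energy (harmonic, 1 atm) above the separated molecules at ωB97M-V/def2-TZVP//B3LYP-D3(BJ)/def2-SVP in the gas phase. As for the size of that move at the geometry level, going from electronic energy to free energy (harmonic, 1 atm) at B3LYP-D3(BJ)/def2-SVP in the gas phase raises the barrier, counted from the separated molecules, by 13.5 kcal/mol. Treating the low modes differently leads to a barrier of 25.8 kcal/mol in free energy (low modes after Grimme, 1 atm) above the separated molecules at ωB97M-V/def2-TZVP//B3LYP-D3(BJ)/def2-SVP in the gas phase. Changing the standard state of the harmonic value leaves a barrier of 23.2 kcal/mol in free energy (harmonic, 1 M) above the separated molecules at ωB97M-V/def2-TZVP//B3LYP-D3(BJ)/def2-SVP in the gas phase. With both changes applied I note a barrier of 23.9 kcal/mol in free energy (low modes after Grimme, 1 M) above the separated molecules at ωB97M-V/def2-TZVP//B3LYP-D3(BJ)/def2-SVP in the gas phase.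

From where is all this counted? The two partners form a complex, which is a second possible zero. From there the same saddle point shows a barrier of 16.8 kcal/mol in electronic energy above the complex of the two partners at ωB97M-V/def2-TZVP//B3LYP-D3(BJ)/def2-SVP in the gas phase. The matching free-energy entry is a barrier of 19.5 kcal/mol in free energy (harmonic, 1 atm) above the complex of the two partners at ωB97M-V/def2-TZVP//B3LYP-D3(BJ)/def2-SVP in the gas phase. How far apart do the two zeros lie at the geometry level? There, counted from the complex of the two partners the barrier in electronic energy at B3LYP-D3(BJ)/def2-SVP in the gas phase is 7.0 kcal/mol higher than counted from the separated molecules. The depth of the complex is no sharp number here: in a double-zeta basis close partners borrow each other's basis functions, and that lowers both the complex and the transition state by a few kcal/mol against the separated molecules.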